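On the left of `CC/[N:4]=[C:5](C)/[CH:9]=[C:6](/C)[O:3][C:8](C)=O>>CC[N:4](/[C:5](C)=[CH:9]\[C:6](C)=[O:3])[C:8](C)=O`, an ethyl group sits on N4 and an acetyl group sits on O3. The step drawn here, read from left to right, is a 1,5-shift of an acyl group from oxygen to nitrogen. The reactant is an imine and an enol ester in one chain. N4 is double-bonded to C5, which carries a methyl group and a single bond to C9. C9 bears one hydrogen and is double-bonded to C6, which carries a methyl group and O3. O3 links C6 to C8, the carbonyl carbon of the acetyl group. The product is an amide and a ketone: N4 bears the ethyl group, the acetyl group and C5, and O3 is the carbonyl oxygen on C6. The new bond is N4-C8. The O3-C8 bond is lost, and C8, with its methyl group and its carbonyl oxygen, passes from O3 to N4. Along the chain between N4 and O3, the drawn bonds change in turn: N4-C5 drops to a single bond, C5-C9 rises to a double bond, C9-C6 drops to a single bond, and C6-O3 rises to a double bond. Electronic energies in the gas phase are used throughout; both levels are run on one set of geometries, from B3LYP-D3(BJ)/def2-SVP; reaction energies are differences between the reactant and the product, each at its lowest located minimum. This step's reaction energy is -11.5 kcal/mol at B3LYP-D3(BJ)/def2-SVP and -10.2 kcal/mol at B3LYP-D3(BJ)/def2-TZVP; that is a shift of +1.3 kcal/mol. Among the 156 steps counted for this class, the shift has a median of +1.5 kcal/mol, eight of ten from +0.6 kcal/mol to +2.4 kcal/mol; this step is among those counted and lies inside that span. On a further step of the class, add 1.5 kcal/mol to the value at B3LYP-D3(BJ)/def2-SVP, and the result estimates its reaction energy at B3LYP-D3(BJ)/def2-TZVP, with a margin of 0.9 kcal/mol, that span's farthest reach from its median; that margin is on the change of level alone. Applied to this step, the rule turns -11.5 kcal/mol into -10.0 kcal/mol (plus 1.5 kcal/mol), against -10.2 kcal/mol at B3LYP-D3(BJ)/def2-TZVP, a gap of 0.2 kcal/mol, inside the margin.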